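In `O=[C:8]1[CH2:7][C@@H:4](Br)[CH2:2]1>>O=[C:8]=[CH2:7].Br[CH:4]=[CH2:2]`, the bonds that have to break are C7-C4 and C2-C8. As drawn, from left to right, this step is a [2+2] cycloreversion of a cyclobutanone to a ketene and an alkene. The reactant `O=[C:8]1[CH2:7][CH:4](Br)[CH2:2]1` is a four-membered ring of carbon atoms, running from C8 to C7, C4, C2 and back to C8. C8 is the ketone carbon and carries the oxygen through a double bond. C7 and C2 are methylene groups, each bonded to C8 and to C4. C4 bears the bromine and one hydrogen, and it is not a stereocentre, as only the labels tell C7 from C2. The products are the ketene `[CH2:7]=[C:8]=O` and the alkene `[CH2:2]=[CH:4]Br`. C7-C8 rises to a double bond, and C8 now has two double bonds, one to the oxygen and one to C7. C4-C2 rises to a double bond, and C4 now holds the bromine on an alkene carbon, with C2 as the methylene end.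

Geometries from B3LYP-D3(BJ)/def2-SVP; on them electronic energies in the gas phase, barriers from the reactant at its lowest located minimum. From B3LYP-D3(BJ)/def2-SVP to B3LYP-D3(BJ)/def2-TZVP this step's barrier goes from 53.8 kcal/mol to 50.3 kcal/mol: by -3.5 kcal/mol. That move has a median of -3.5 kcal/mol in its class (44 steps computed alike) and runs from -4.3 kcal/mol to -3.1 kcal/mol in eight of ten: this step lies inside that span. What to allow for on a next step of this class computed alike: 0.8 kcal/mol around the barrier at B3LYP-D3(BJ)/def2-SVP with the class's median added, as in eight of ten or more of these steps. With nothing added this step's barriers at B3LYP-D3(BJ)/def2-SVP and at B3LYP-D3(BJ)/def2-TZVP lie 3.5 kcal/mol apart; once the median is added the distance is 0.0 kcal/mol (the sum: 50.3 kcal/mol): within the allowance. The 44 steps counted include this step.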